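`CC[C:2](C)=[N+:7]=[N-:1].NC(=O)[CH:5]=[CH2:4]`

The ring of atoms in which the bonds change is C2, N7, N1, C4, C5. I read them off the two molecules. The diazo compound `CC[C:2](C)=[N+:7]=[N-:1]` brings C2, N7 and N1 in a row. C2 carries an ethyl and a methyl group. N7 is drawn with the positive charge, N1 with the negative one. The alkene `NC(=O)[CH:5]=[CH2:4]` brings C4 and C5. C4 is the methylene end, C5 bears the amide group.

Now I join them. C2-C5 forms. N1-C4 forms. That makes two new bonds, and the reacting atoms form a ring of five atoms at the saddle point, with the amide carbonyl group s-trans to the reacting C5-C4 double bond. Inside the partners the drawn bonds give way: C2-N7 drops to a single bond, and C5-C4 drops to a single bond. The product is `CC[C@@:2]1(C)[N:7]=[N:1][CH2:4][C@@H:5]1C(N)=O`, with C2 and C5 as neighbouring stereocentres.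

So the step is clear to me. What is open is its height. How high is the barrier? And how does the number depend on the level at which I ask?

I fix the convention before any energy: barriers are counted from the separated molecules; unless something else is named they are given in electronic energy, in the gas phase, at B3LYP-D3(BJ)/def2-SVP. The geometries were optimised at B3LYP-D3(BJ)/def2-SVP, and every other level is a single point on them.

I start at the geometry's own level. The calculation finds a 3.7 kcal/mol barrier in electronic energy above the separated molecules at B3LYP-D3(BJ)/def2-SVP in the gas phase. For the whole step it finds a reaction energy in electronic energy between the separate, relaxed molecules of the two sides at B3LYP-D3(BJ)/def2-SVP in the gas phase that comes to -36.8 kcal/mol.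

Next I keep the name of the method and change the basis set. I now read a 6.7 kcal/mol barrier in electronic energy above the separated molecules at B3LYP-D3(BJ)/def2-TZVP//B3LYP-D3(BJ)/def2-SVP in the gas phase. As for the shift, set against B3LYP-D3(BJ)/def2-SVP, B3LYP-D3(BJ)/def2-TZVP//B3LYP-D3(BJ)/def2-SVP raises the barrier, counted from the separated molecules, by 2.9 kcal/mol, both in electronic energy in the gas phase. The step itself has a reaction energy in electronic energy between the separate, relaxed molecules of the two sides at B3LYP-D3(BJ)/def2-TZVP//B3LYP-D3(BJ)/def2-SVP in the gas phase that comes to -31.5 kcal/mol.

Then the next level. Here the saddle point stands as an 8.3 kcal/mol barrier in electronic energy above the separated molecules at M06-2X/def2-TZVP//B3LYP-D3(BJ)/def2-SVP in the gas phase. Set against B3LYP-D3(BJ)/def2-SVP, M06-2X/def2-TZVP//B3LYP-D3(BJ)/def2-SVP raises the barrier, counted from the separated molecules, by 4.5 kcal/mol, both in electronic energy in the gas phase. The computed balance of the step is a reaction energy in electronic energy between the separate, relaxed molecules of the two sides at M06-2X/def2-TZVP//B3LYP-D3(BJ)/def2-SVP in the gas phase that comes to -39.0 kcal/mol.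

One level remains. It yields a 2.9 kcal/mol barrier in electronic energy above the separated molecules at PBE0-D3(BJ)/def2-SVP//B3LYP-D3(BJ)/def2-SVP in the gas phase. With it comes a reaction energy in electronic energy between the separate, relaxed molecules of the two sides at PBE0-D3(BJ)/def2-SVP//B3LYP-D3(BJ)/def2-SVP in the gas phase that comes to -45.1 kcal/mol. Set against B3LYP-D3(BJ)/def2-SVP, PBE0-D3(BJ)/def2-SVP//B3LYP-D3(BJ)/def2-SVP moves the barrier, counted from the separated molecules, by 0.8 kcal/mol, which counts as about the same, both in electronic energy in the gas phase.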